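Groups around the reacting atoms come first, read straight off the drawing: `N#C[C:9]1=[C:10](C#N)[C@H:1]2[CH2:11][CH2:7][C@@H:3]1[CH:2]=[C:6]2c1ccc(Cl)cc1>>N#C[c:9]1[c:10](C#N)[cH:1][c:6](-c2ccc(Cl)cc2)[cH:2][cH:3]1.[CH2:11]=[CH2:7]`. The step drawn here, read from left to right, is a retro-Diels-Alder loss of an alkene from a bicyclooctadiene to an arene.

Start with the skeleton of the reactant. C1 and C3 are the bridgeheads, each carrying one hydrogen, and three two-carbon bridges join them. The saturated bridge is C11-C7: two methylene carbons, C11 bonded to C1 and C7 bonded to C3, with only hydrogen on either one. The second bridge is the double bond C10-C9. Each of its carbons bears a cyano group, with C10 bonded to C1 and C9 bonded to C3. The third bridge is the double bond C2-C6. C6 is bonded to C1 and bears a para-chlorophenyl group, while C2 is bonded to C3 and bears one hydrogen. Note the contrast at the bridgeheads: C1 has a substituted carbon on both unsaturated bridges, and C3 has one cyano-bearing neighbour and one neighbour with just a hydrogen.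

The right-hand side has two molecules: the arene, whose six-membered ring is made of C1, C10, C9, C3, C2 and C6, and ethene, made of C11 and C7. Two bonds break, C1-C11 and C3-C7, each a single bond from a bridgehead to a methylene carbon. C7-C11 rises to a double bond. C1-C10, C1-C6, C9-C3 and C3-C2, single as drawn in the reactant, gain double-bond character. C10-C9 and C2-C6, double as drawn in the reactant, become ring bonds of the arene.

Barriers are told in electronic energy, at B3LYP-D3(BJ)/def2-SVP; no structure was relaxed in a solvent model: each such model acts on the gas-phase geometries as they are; a barrier is counted from the reactant at its lowest located minimum. This step has a barrier of 30.9 kcal/mol in the gas phase and one of 30.4 kcal/mol in a conductor-like polarizable continuum model of toluene, and the shift is -0.5 kcal/mol. Across the 158 steps counted in this class, the shifts centre on a median of -0.4 kcal/mol, with eight of ten inside -0.6 kcal/mol to -0.1 kcal/mol; this step belongs to those counted and lies within that span. As for a further step of this class, the estimate of the barrier in the conductor-like model of toluene is the value in the gas phase less 0.4 kcal/mol; that estimate has a margin of 0.3 kcal/mol, the span's greatest distance from the median; that margin is on the change of medium alone; with 0.3 kcal/mol of margin on 0.4 kcal/mol, eight cases of ten share the sign of the shift, while its size runs from -0.6 kcal/mol to -0.1 kcal/mol. Taking this step as the case, 30.9 kcal/mol less 0.4 kcal/mol is 30.5 kcal/mol, while the conductor-like model of toluene gives 30.4 kcal/mol; the two lie 0.1 kcal/mol apart, inside the margin; without the 0.4 kcal/mol of the rule the gap is 0.5 kcal/mol.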